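In `C[BH-:6](C)[N+:2](c1ccc(Br)cc1)=[CH2:4]>>C[B:6](C)[N:2](c1ccc(Br)cc1)[CH3:4]`, the bond H6-C4 has to be made and the bond B6-H6 has to be broken: hydrogen H6 passes from boron B6 to the methylene carbon C4. The reactant is one neutral molecule drawn with two formal charges, a negative one on B6 and a positive one on N2. Boron B6 is four-coordinate: it carries two methyl groups and H6, and a single bond joins it to N2. Nitrogen N2 carries a phenyl ring with a bromine atom para to N2, and a double bond joins it to C4, which bears two hydrogens. The four atoms H6, B6, N2 and C4 form an open chain, with the migrating hydrogen at one end and the methylene carbon at the other. In the same step C4-N2 drops to a single bond. The product is drawn with both formal charges gone: C4 is now a methyl group on N2, and B6 is three-coordinate. Of this reaction's class 37 reactions are computed by us and summarised on a card (the numbers of one class's reactions, counted together); each is, as drawn, a hydride shift from boron to carbon in the Lewis adduct of a borane and an imine; these reactions all start from the adduct of borane or dimethylborane and an imine of formaldehyde, and have their barrier counted from that adduct, not from the free reactants. The setting: electronic energy, ωB97M-V/def2-TZVP//B3LYP-D3(BJ)/def2-SVP, the gas phase; a barrier is measured from the minimum at the reactant end of the path. The card's barriers have a median of 25.5 kcal/mol; eight of ten lie between 22.3 kcal/mol and 27.5 kcal/mol. For a member left out, the estimate by the others' median lies 1.9 kcal/mol from its calculated barrier on the mean; it comes within two kcal/mol for 68% of the members. Left out in its turn, this reaction is given 25.6 kcal/mol. This reaction's own calculation finds a barrier of 24.1 kcal/mol. This reaction's barrier falls inside the span of eight of ten of the card's barriers. Estimate and calculation lie 1.5 kcal/mol apart, the estimate too high; on the mean the card errs by 1.9 kcal/mol, so this miss is the smaller. At the saddle point, for H6-C4 eight of ten of the card's reactions have 1.89 Å to 2.07 Å, the card estimates 1.96 Å, and the calculation gives 1.94 Å; for B6-H6 eight of ten of the card's reactions have 1.25 Å to 1.27 Å, the card estimates 1.26 Å, and the calculation gives 1.26 Å.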